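What sits on and next to the reacting atoms as drawn? In dimethylamine, `C[NH:7]C`, N7 carries two methyl groups and H7. In the alkyne `C#[C:9][CH:5](C)C`, C5 carries two methyl groups and one hydrogen, and its fourth bond goes to C9, the inner carbon of the carbon-carbon triple bond. The other carbon of that triple bond bears one hydrogen. The reaction, with both sides drawn, is `C[NH:7]C.C#[C:9][CH:5](C)C>>C[N:7](C)[CH:5](C)C.C#[CH:9]`.

What changes in this step is this: a carbon-hydrogen bond forms, a carbon-nitrogen bond forms, a carbon-carbon bond breaks and a hydrogen-nitrogen bond breaks; the class of this step holds steps that start from two molecules, taken from a public data set and computed anew, that share one pattern of such changes with it. The sorting looks at the changing bonds and at which of them share an atom, at nothing beyond in the molecules; the members hold up to 10 non-hydrogen atoms.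

Between which atoms do the bonds change? In the amine, the N7-H7 bond breaks. In the alkyne, the C5-C9 bond breaks. The C5-N7 bond forms between the carbon with the two methyl groups and the nitrogen, and the C9-H7 bond forms between the inner alkyne carbon and the hydrogen from the amine.

What do the reacting atoms make up at the saddle point? There N7, H7, C9 and C5 form a ring of four atoms, and each of the four changing bonds is one side of it.

What is new in the products? The amine `C[CH:5](C)[N:7](C)C` has C5 on N7 in place of H7, and ethyne, `C#[CH:9]`, has the former H7 on C9 in place of C5.

In this class two molecules meet at the saddle point; level, geometries and harmonic frequencies: B3LYP-D3(BJ)/def2-SVP, gas phase; both barriers count from the separated molecules. No vibration is ever at rest; what all of them keep at absolute zero is the zero-point energy, and its change enters the barrier. In electronic energy the barrier is 86.6 kcal/mol, with zero-point energy 84.4 kcal/mol: this step's correction comes to -2.2 kcal/mol. Four in five of 88 counted steps of the class show a correction from -2.9 kcal/mol to -0.5 kcal/mol, median -1.9 kcal/mol; this step's correction lies inside that range. To estimate a further step of this class, take 1.9 kcal/mol off its electronic barrier and expect to be within 1.4 kcal/mol, as for at least four in five counted steps. Applied here the rule yields 84.7 kcal/mol, the calculation 84.4 kcal/mol; that leaves 0.3 kcal/mol, which is inside the margin. On the same geometries the more reliable ωB97M-V/def2-TZVP gives this step an electronic barrier of 93.8 kcal/mol.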